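Let us start with what is drawn on the board: `OC[C@H:9]([C:4]#[CH:1])[O:2][CH:3]=[CH2:5]`. C9 is a carbon with four different neighbours. It carries a hydroxymethyl group, a hydrogen, the alkyne carbon C4 and the ether oxygen O2. C4 is triply bonded to the terminal carbon C1. On the other side of O2 sits a vinyl group, C3 doubly bonded to the methylene end C5. The product is `OC[CH:9]=[C:4]=[CH:1][CH2:5][CH:3]=[O:2]`, an aldehyde joined through a methylene group to an allene that still bears the hydroxymethyl group.

Now we go through the bonds. C5-C1 forms. O2-C9 breaks. C3-O2 rises to a double bond, and C9-C4 rises to a double bond as well. C5-C3 drops to a single bond, and the triple bond C4-C1 is drawn as a double bond in the allene. The reacting atoms O2, C3, C5, C1, C4 and C9 form a ring of six atoms at the transition state.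

What would we say from the drawing alone? A forecaster who saw only the structures expected all six changes to happen in one pericyclic event, so that the path would run in one continuous stage with no intermediate. The forecaster mistook the breaking carbon-oxygen bond, which is propargylic, for an unactivated one, and reasoned that this bond must be stretched before the developing carbonyl and the new carbon-carbon bond could pay anything back. It reasoned that bending the alkyne toward the allene would add some cost, and that the hydroxymethyl group on C9 should take a little of it away. From this balance the forecaster concluded on its value for the barrier. The forecaster thought that oxygen could carry the negative part and the propargylic carbon the positive part of a polarised array, so it expected O2-C9 to change before C5-C1. The transition state should lie in the middle of the path, in the forecaster's view.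

Now we walk the path, and we need two conventions before we do. On the energies, energies are given in electronic energy at B3LYP-D3(BJ)/def2-SVP in the gas phase, unless something else is named, and a barrier is counted from the minimum at the reactant end of the path. On the bonds, by bond order is meant the Wiberg bond order in the IAO basis, by charge the IAO charge.

We look at the two ends of the ring near the reactant side, the gap between C5 and C1 and the ether bond at C9: at 3% of the stretch of the path in which the bonds change the electronic energy at B3LYP-D3(BJ)/def2-SVP in the gas phase is 12.8 kcal/mol above the minimum at the reactant end of the path, with C5-C1 at 2.72 Å (bond order 0.04), O2-C9 at 1.49 Å (0.85).

How high is the top? The calculation gives a 23.5 kcal/mol barrier in electronic energy above the minimum at the reactant end of the path at B3LYP-D3(BJ)/def2-SVP in the gas phase. On the same geometries we also have a 29.6 kcal/mol barrier in electronic energy above the minimum at the reactant end of the path at ωB97M-V/def2-TZVP//B3LYP-D3(BJ)/def2-SVP in the gas phase. For the height, then, the blind forecast of 30.0 kcal/mol for the barrier in electronic energy above the minimum at the reactant end of the path at B3LYP-D3(BJ)/def2-SVP in the gas phase came out 6.5 kcal/mol too high.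

Where along the stretch does that top sit? The blind forecast that the transition state would be central does not hold: judged by how far the bond changes have come, the transition state is early.

Do the two ends of the ring move in a sequence? On that question, the forecast that O2-C9 would change before C5-C1 along the path stays open: the calculation does not settle it.

As to the number of stages, the forecast that the path would run in one stage holds: the path has a single stage.

Finally we look at the same two contacts on the product side, where the aldehyde and the allene are drawn: at 96% of the stretch of the path in which the bonds change the electronic energy at B3LYP-D3(BJ)/def2-SVP in the gas phase is 10.8 kcal/mol below the minimum at the reactant end of the path, with C5-C1 at 1.58 Å (bond order 0.93), O2-C9 at 2.39 Å (0.04).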